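What does this four-membered ketone with a furan ring on it become when the ring opens, and which bonds change on the way?

Start from the groups on the reacting atoms in the step as drawn: `O=[C:9]1[CH:3]=[C:6](c2ccco2)[CH2:5]1>>O=[C:9]=[CH:3][C:6](c1ccco1)=[CH2:5]`.

As drawn, from left to right, this step is an electrocyclic ring opening of a cyclobutenone to a vinylketene.

The reactant has a four-membered ring, all of carbon, holding a carbonyl group and one ring double bond. C9 is the carbonyl carbon: its oxygen lies outside the ring, and it is bonded to C3 and C5. C3 carries one hydrogen and is double-bonded to C6. C6 carries the furan ring, joined through the furan carbon next to the furan oxygen, and it is bonded to C5. C5 is a methylene carbon with two hydrogens.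

The product is an open chain that runs from the oxygen through C9, C3 and C6 to C5. The drawing shows one bond lost and no new link between atoms that were apart: C9-C5 breaks. C9-C3 rises to a double bond, and C9 then has double bonds to both its neighbours, the oxygen and C3. C3-C6 drops to a single bond. C6-C5 rises to a double bond, and C5 is a methylene end of the chain.

All energies are electronic energies in the gas phase; reaction energies are differences between the reactant and the product, each at its lowest located minimum; the geometries come from B3LYP-D3(BJ)/def2-SVP and stay the same at both levels.

At B3LYP-D3(BJ)/def2-SVP this step's reaction energy is 0.2 kcal/mol; at B3LYP-D3(BJ)/def2-TZVP it is -0.9 kcal/mol: the reaction energy shifts by -1.1 kcal/mol; the two levels give the reaction energy opposite signs.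

In this class, with 919 steps counted, shifts run from -2.9 kcal/mol to -0.7 kcal/mol in eight cases of ten, with a median of -1.8 kcal/mol; this step is among those counted and lies inside that span.

With a further step of this class in hand, take 1.8 kcal/mol off the value at B3LYP-D3(BJ)/def2-SVP, and the result estimates its reaction energy at B3LYP-D3(BJ)/def2-TZVP, give or take 1.1 kcal/mol, that span's farthest reach from its median; such a margin covers the move from one level to the other and says nothing of the error left at the second.

For this step the rule yields 0.2 kcal/mol less 1.8 kcal/mol, that is -1.6 kcal/mol; at B3LYP-D3(BJ)/def2-TZVP the calculation gives -0.9 kcal/mol; the difference, 0.7 kcal/mol, is inside the margin.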